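`CO[c:5]1nc[cH:8][n:4][n:2]1.FC(F)(F)c1ccc([C:9]#[CH:1])cc1`

Notes to self, starting from the drawing. The methoxy group sits on C5 of `CO[c:5]1nc[cH:8][n:4][n:2]1`. Its ring has six atoms, three of them nitrogen. C5 is bonded to N2, N2 to N4 and N4 to C8, and C8 carries a hydrogen. The other molecule is `FC(F)(F)c1ccc([C:9]#[CH:1])cc1`. Here C9 carries the benzene ring with the trifluoromethyl group, and C1 carries a hydrogen.

The whole step as drawn is `CO[c:5]1nc[cH:8][n:4][n:2]1.FC(F)(F)c1ccc([C:9]#[CH:1])cc1>>CO[c:5]1nc[cH:8][c:9](-c2ccc(C(F)(F)F)cc2)[cH:1]1.[N:4]#[N:2]`. Two bonds form, C5-C1 and C8-C9. Two bonds break, C5-N2 and N4-C8. N2 and N4 leave as dinitrogen. In the new ring the methoxy group stays on C5, and the benzene ring with the trifluoromethyl group stands on C9.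

The step drawn here, read from left to right, is a Diels-Alder reaction of a triazine or pyridazine with an alkyne in which dinitrogen leaves in the same kinetic step. From the saddle point the path followed at this level leads down to the aromatic ring and dinitrogen and passes the bicyclic adduct's geometry without stopping at a minimum.

Now the open questions. How high is the climb to this saddle point? In which kind of energy is it quoted, and from which zero is it counted? One saddle point carries several correct numbers here, so I want each with its label.

Convention for these notes: energies are given in electronic energy at ωB97M-V/def2-TZVP//B3LYP-D3(BJ)/def2-SVP in the gas phase and a barrier is counted from the separated molecules, unless something else is named. Starting from the bare electronic energy, the calculation gives a barrier of 26.6 kcal/mol at ωB97M-V/def2-TZVP//B3LYP-D3(BJ)/def2-SVP in the gas phase, in electronic energy, above the separated molecules.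

Zero-point energy is the vibrational energy that a molecule keeps even in its lowest vibrational state. With that term included, the saddle point stands at a barrier of 26.9 kcal/mol at ωB97M-V/def2-TZVP//B3LYP-D3(BJ)/def2-SVP in the gas phase, in electronic energy with zero-point energy, above the separated molecules. Enthalpy comes next, with a barrier of 26.5 kcal/mol at ωB97M-V/def2-TZVP//B3LYP-D3(BJ)/def2-SVP in the gas phase, in enthalpy, above the separated molecules. Free energy in the harmonic treatment has a barrier of 39.3 kcal/mol at ωB97M-V/def2-TZVP//B3LYP-D3(BJ)/def2-SVP in the gas phase, in free energy (harmonic, 1 atm), above the separated molecules. Now the low modes: the treatment after Grimme gives a barrier of 40.9 kcal/mol at ωB97M-V/def2-TZVP//B3LYP-D3(BJ)/def2-SVP in the gas phase, in free energy (low modes after Grimme, 1 atm), above the separated molecules.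

Next I switch the standard state. The harmonic treatment then has a barrier of 37.4 kcal/mol at ωB97M-V/def2-TZVP//B3LYP-D3(BJ)/def2-SVP in the gas phase, in free energy (harmonic, 1 M), above the separated molecules. The Grimme treatment then has a barrier of 39.1 kcal/mol at ωB97M-V/def2-TZVP//B3LYP-D3(BJ)/def2-SVP in the gas phase, in free energy (low modes after Grimme, 1 M), above the separated molecules.

What about the zero itself? The two molecules also form a complex, and that minimum at the reactant end of the path is a starting point of its own. Counted from there, the saddle point has a barrier of 32.5 kcal/mol at ωB97M-V/def2-TZVP//B3LYP-D3(BJ)/def2-SVP in the gas phase, in electronic energy, above the complex of the two partners. With low modes after Grimme, the same zero carries a barrier of 33.4 kcal/mol at ωB97M-V/def2-TZVP//B3LYP-D3(BJ)/def2-SVP in the gas phase, in free energy (low modes after Grimme, 1 atm), above the complex of the two partners.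

How far apart do the two zeros lie? Counted from the complex of the two partners the barrier in electronic energy at B3LYP-D3(BJ)/def2-SVP in the gas phase is 8.6 kcal/mol higher than counted from the separated molecules. The depth of the complex is no sharp number here: in a double-zeta basis close partners borrow each other's basis functions, and that lowers both the complex and the transition state by a few kcal/mol against the separated molecules.

Last, where the step leads. The step shows a reaction energy of -96.5 kcal/mol at ωB97M-V/def2-TZVP//B3LYP-D3(BJ)/def2-SVP in the gas phase, in electronic energy, between the minima at the two ends of the path. The path shows a reaction energy of -91.9 kcal/mol at B3LYP-D3(BJ)/def2-SVP in the gas phase, in electronic energy, between the minima at the two ends of the path.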